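The question is which bonds change in the step `C/[N:6]=[CH:7]/[C:5](CC#N)=[CH:8]\[O:9][SiH:4](C)C>>C[N:6](/[CH:7]=[C:5](/CC#N)[CH:8]=[O:9])[SiH:4](C)C` and what correction its reaction energy carries. A dimethylsilyl group sits on O9, with Si4 bearing one hydrogen and two methyl groups. A methyl group sits on N6, and a cyanomethyl group sits on C5. The step drawn here, read from left to right, is a 1,5-shift of a silyl group from oxygen to nitrogen. On the left stands one molecule that is both an imine, at N6, and a silyl enol ether, at O9. On the right stands one molecule that is both an aldehyde, at O9, and an enamine with silicon on its nitrogen, N6. The drawn chain from O9 through C8, C5 and C7 to N6 holds five atoms, and Si4 is bonded to one end of it on the left and to the other end on the right. On the product side N6-Si4 is the new bond, and O9-Si4 is gone. C7-C5 rises to a double bond, and C8-O9 rises to a double bond. N6-C7 drops to a single bond, and C5-C8 drops to a single bond. Neither side carries a formal charge. Each reaction energy is the difference between the reactant and the product, each at its lowest located minimum: what the product side has, less what the reactant side has; everything here is at B3LYP-D3(BJ)/def2-SVP in the gas phase, the geometries and harmonic frequencies too; throughout this class one molecule becomes another. This step's reaction energy: 1.9 kcal/mol in electronic energy, 2.8 kcal/mol with zero-point energy; the correction is +0.9 kcal/mol. Every vibration keeps some energy even at absolute zero, its zero-point energy; the number of molecules stays the same, so no free motion is traded for vibration: the correction comes from vibrations that have grown stiffer or softer. Leaving the class aside and counting all 14,077 computed steps in which one molecule becomes another, none larger than 26 non-hydrogen atoms, the median of the corrections is 0.0 kcal/mol and four in five fall between -0.9 kcal/mol and +1.8 kcal/mol; for a step whose class is not counted, that gives: the electronic reaction energy as it stands, margin 1.8 kcal/mol. The 66 steps counted for this class have their median correction at +0.7 kcal/mol, and four in five of the corrections lie between +0.3 kcal/mol and +1.0 kcal/mol; the step told here stands inside that range. The class's rule gives a further step's reaction energy with zero-point energy as its electronic reaction energy plus 0.7 kcal/mol, give or take 0.4 kcal/mol, as far as that range reaches from the median; the two margins come from how far the corrections scatter; the error of the level itself is in neither. This step by the coarser rule: 1.9 kcal/mol unchanged, against 2.8 kcal/mol from the calculation, a gap of 0.9 kcal/mol, inside that rule's margin of 1.8 kcal/mol. By the class's rule the estimate is 1.9 kcal/mol plus 0.7 kcal/mol, or 2.6 kcal/mol: a gap of 0.2 kcal/mol to the computed 2.8 kcal/mol, inside that rule's margin of 0.4 kcal/mol; the nearer estimate is the class's.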